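I start from the drawing: `C[C:9](C)=[CH2:4].C/[N:2]=[N:5]\[NH2:3]>>C/[N:2]=[N+:5](/[C:9](C)(C)[CH3:4])[NH-:3]`. On the alkene, C9 carries two methyl groups and C4 is a bare methylene end. On the other molecule, N2 carries a methyl group, N5 is bonded to N2 and N3 and has no carbon group of its own, and N3 is the end nitrogen with two hydrogens, H3 among them.

Now what has to change. N5-C9 forms, so the carbon with the two methyl groups ends up on the middle nitrogen as a tert-butyl group. N3-H3 breaks and H3-C4 forms, so the methylene end becomes the third methyl group of that tert-butyl and N3 keeps one hydrogen. C9-C4 drops to a single bond. The product as drawn has a plus charge on N5 and a minus charge on N3.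

How high is the saddle point for all this? And how much does that answer depend on the level of theory? A barrier in a paper is always a barrier at some level, so I want to see this one saddle point at several.

The saddle point and the minima on both sides were optimised at B3LYP-D3(BJ)/def2-SVP in the gas phase, and every other level below is a single point on those geometries. Barriers are counted from the separated molecules; unless something else is named they are given in electronic energy, in the gas phase, at B3LYP-D3(BJ)/def2-SVP. In the calculation, this step faces a 20.5 kcal/mol barrier in electronic energy above the separated molecules at B3LYP-D3(BJ)/def2-SVP in the gas phase.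

The next level to read uses the same basis set. Here the step faces a 26.4 kcal/mol barrier in electronic energy above the separated molecules at B3LYP/def2-SVP//B3LYP-D3(BJ)/def2-SVP in the gas phase. Going from B3LYP-D3(BJ)/def2-SVP to B3LYP/def2-SVP//B3LYP-D3(BJ)/def2-SVP, in electronic energy in the gas phase, raises the barrier, counted from the separated molecules, by 5.9 kcal/mol.

Two levels remain, and they share one basis set. The same saddle point now stands at a 29.8 kcal/mol barrier in electronic energy above the separated molecules at M06-2X/def2-TZVP//B3LYP-D3(BJ)/def2-SVP in the gas phase. Going from B3LYP-D3(BJ)/def2-SVP to M06-2X/def2-TZVP//B3LYP-D3(BJ)/def2-SVP, in electronic energy in the gas phase, raises the barrier, counted from the separated molecules, by 9.3 kcal/mol.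

For the remaining level the calculation arrives at a 30.1 kcal/mol barrier in electronic energy above the separated molecules at ωB97M-V/def2-TZVP//B3LYP-D3(BJ)/def2-SVP in the gas phase. Going from B3LYP-D3(BJ)/def2-SVP to ωB97M-V/def2-TZVP//B3LYP-D3(BJ)/def2-SVP, in electronic energy in the gas phase, raises the barrier, counted from the separated molecules, by 9.5 kcal/mol.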